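`CCC[C:1]1=[CH:8][C@:10]2(C)[N:11]=[N:9][C@H:7]1[N:2]=[N:6]2`

Let me read the drawing. C10 carries a methyl group. C7 carries a hydrogen. C1 carries a propyl group, and C1 sits next to C7. C8 links C1 to C10 and bears a hydrogen of its own. The step as drawn is `CCC[C:1]1=[CH:8][C@:10]2(C)[N:11]=[N:9][C@H:7]1[N:2]=[N:6]2>>CCC[c:1]1[cH:7][n:9][n:11][c:10](C)[cH:8]1.[N:2]#[N:6]`. I commit to the skeleton now. N2 and N6 form a bridge between C7 and C10, with a double bond between the two nitrogens. N9 and N11 form a second nitrogen pair between C7 and C10, also joined by a double bond. Two bonds must break: C10-N6 and N2-C7. Then N2 and N6 leave as dinitrogen. C1, C8, C10, N11, N9 and C7 stay behind as a six-membered ring. As drawn, from left to right, this step is a retro-Diels-Alder loss of dinitrogen from the bicyclic adduct of an azine and an alkyne.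

What would one expect from these structures alone? The forecaster reasoned that this loss would release an enormous amount of energy. It reasoned that the transition state should then sit early. In the forecaster's view the barrier should be low. The forecaster argued that the methyl group on C10 would stabilise positive or radical character better than the hydrogen on C7. It expected C10-N6 to lengthen first. N2-C7 should follow. The forecaster pictured a single transition state with no intermediate. The path would run in one stage.

I turn to the calculation now. Unless something else is named, barriers are counted from the minimum at the reactant end of the path and given in electronic energy, in the gas phase, at B3LYP-D3(BJ)/def2-SVP. For the bonds, by bond order is meant the Wiberg bond order in the IAO basis. I look at C10-N6 and N2-C7. The point at 2% of the stretch of the path in which the bonds change has an electronic energy at B3LYP-D3(BJ)/def2-SVP in the gas phase of 0.4 kcal/mol above the minimum at the reactant end of the path, with 1.58 Å for C10-N6 (bond order 0.83), 1.57 Å for N2-C7 (0.86).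

Where does the transition state lie? The transition state lies at 14% of the stretch of the path in which the bonds change. I commit to that spot and ask for its height. The climb comes out as a 2.1 kcal/mol barrier in electronic energy above the minimum at the reactant end of the path at ωB97M-V/def2-TZVP//B3LYP-D3(BJ)/def2-SVP in the gas phase. Along the path itself I read a 1.1 kcal/mol barrier in electronic energy above the minimum at the reactant end of the path at B3LYP-D3(BJ)/def2-SVP in the gas phase. The blind forecast of 12.0 kcal/mol for the barrier in electronic energy above the minimum at the reactant end of the path at B3LYP-D3(BJ)/def2-SVP in the gas phase turned out 10.9 kcal/mol too high.

Now the position of that saddle point. The blind forecast that the transition state would be early holds: the two breaking bonds have made 22% of their change in bond order at the transition state, on average: by that measure (under 40% early, over 60% late) it is early; where it lies on the way, in per cent of the stretch, is another measure. Do C10-N6 and N2-C7 change together or one after the other? The blind forecast that C10-N6 would change before N2-C7 along the path does not hold: along the path C10-N6 and N2-C7 change together. C10-N6 is half changed at 32% of the stretch of the path in which the bonds change, and N2-C7 is half changed at 34% of that stretch. The blind forecast that the path would run in one stage holds: the path runs in one stage.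

I check C10-N6 and N2-C7 once more. The point at 73% of the stretch of the path in which the bonds change has an electronic energy at B3LYP-D3(BJ)/def2-SVP in the gas phase of 31.3 kcal/mol below the minimum at the reactant end of the path, with 2.22 Å for C10-N6 (bond order 0.11), 2.23 Å for N2-C7 (0.12). At 73% of that stretch the path is not yet at its end: the energy there lies 31.0 kcal/mol above the minimum at the product end of the path. The calculation finds a reaction energy of -62.3 kcal/mol in electronic energy between the minima at the two ends of the path at B3LYP-D3(BJ)/def2-SVP in the gas phase.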